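`Clc1ccc([CH:7]=[N+:2]=[N-:8])cc1.C[C:5]#[C:9]C`

Start with the diazo compound. C7 carries one hydrogen and a benzene ring, and that ring has a chlorine on the carbon opposite C7. C7 is joined to N2, the central nitrogen with the formal positive charge, and N2 is joined to N8, the terminal nitrogen with the formal negative charge. N8 carries no other group. In the alkyne, C5 and C9 are joined by a triple bond, and each of them bears one methyl group. The two ends of the alkyne are thus alike as drawn.

The reaction as drawn is `Clc1ccc([CH:7]=[N+:2]=[N-:8])cc1.C[C:5]#[C:9]C>>C[C:5]1=[C:9](C)[N:8]=[N:2][C@@H:7]1c1ccc(Cl)cc1`.

As drawn, from left to right, this step is a 1,3-dipolar cycloaddition of a diazo compound to an alkyne.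

The product holds a five-membered ring with two neighbouring nitrogens. The chain of C7, N2 and N8 supplies three of its atoms, and C5 and C9 supply the other two. Two bonds form, C7-C5 and N8-C9. The methyl group on C5 thus ends up next to C7, and the methyl group on C9 next to N8. C7-N2 drops to a single bond, and C5-C9 drops to a double bond. N8-N2 is drawn double on both sides. The formal charges on N2 and N8 are gone in the product as drawn, and C7 keeps its hydrogen and its benzene ring.

The structures stop there: heights and positions along the path come from the calculation. Unless something else is named, an energy here is an electronic energy at B3LYP-D3(BJ)/def2-SVP in the gas phase and a barrier is counted from the complex of the two partners. By bond order is meant the Wiberg bond order in the IAO basis.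

The atom pairs to watch are C7 and C5, and N8 and C9. Take C7-C5 and N8-C9: once 3% of the stretch of the path in which the bonds change lies behind, the electronic energy at B3LYP-D3(BJ)/def2-SVP in the gas phase has come to 14.0 kcal/mol above the complex of the two partners; C7-C5 measures 2.61 Å (bond order 0.06), N8-C9 measures 2.55 Å (0.06).

Where does the transition state lie? The transition state is reached at 32% of the stretch of the path in which the bonds change.

How high does it stand? The calculation gives a barrier of 22.0 kcal/mol at B3LYP-D3(BJ)/def2-SVP in the gas phase, in electronic energy, above the complex of the two partners. Beside it stands a barrier of 24.1 kcal/mol at ωB97M-V/def2-TZVP//B3LYP-D3(BJ)/def2-SVP in the gas phase, in electronic energy, above the complex of the two partners.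

Is this transition state early or late? Early or late is judged here by the bond orders: on average the two forming bonds have come 27% of their way at the transition state (early under 40%, late over 60%), which makes it early; the place on the way, in per cent of the stretch, is a second measure.

The path runs in one stage.

Now C7-C5 and N8-C9 again: once 75% of the stretch of the path in which the bonds change lies behind, the electronic energy at B3LYP-D3(BJ)/def2-SVP in the gas phase has come to 7.6 kcal/mol below the complex of the two partners; C7-C5 measures 1.77 Å (bond order 0.83), N8-C9 measures 1.81 Å (0.78).

At 75% of that stretch the path is not yet at its end: the energy there lies 34.0 kcal/mol above the minimum at the product end of the path.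

The calculation gives a -41.6 kcal/mol reaction energy at B3LYP-D3(BJ)/def2-SVP in the gas phase, in electronic energy, between the minima at the two ends of the path.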